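The groups at the reacting atoms can be read straight off the drawing: `C[O:8][C:9]1(N)C[NH:1][CH2:4]1>>C[O:8][CH2:4][C@:9]1(N)C[NH:1]1`. A class here gathers steps in which the same bonds change; in this step a carbon-nitrogen bond forms, a carbon-oxygen bond forms, a carbon-nitrogen bond breaks and a carbon-oxygen bond breaks; its fellow members are steps that start from one molecule, from two public data sets, recomputed here. For the class it counts which bonds change and which of them share an atom, nothing else in the molecule; no member has more than 9 non-hydrogen atoms. The starting molecule is an azetidine, a saturated ring of four atoms: C9, a methylene carbon with no label, N1 and C4. C9 is the ring carbon with no hydrogen; it bears a methoxy group through O8 and an amino group, and both of its ring bonds go to methylene carbons. C4 is one of those methylene carbons and lies between C9 and N1. N1 is the ring nitrogen, a secondary amine with one hydrogen, bonded to C4 and to the unlabelled methylene carbon. O8 links the methyl group to C9. C9-O8 breaks and C4-O8 forms, which gives O8 a new carbon partner; C4-N1 breaks and C9-N1 forms, which gives N1 a new carbon partner. At the saddle point the reacting atoms C9, N1, C4 and O8 form a ring of four atoms. New in the product is an aziridine, a ring of three atoms made up of C9, N1 and the unlabelled methylene carbon. C4 now lies outside that ring as the methylene carbon of a methoxymethyl group on C9, and the product is drawn with C9 as a stereocentre. In this class one molecule passes through the saddle point; its barriers here are measured from the minimum at the reactant end of the path, at B3LYP-D3(BJ)/def2-SVP, on that level's own geometries and harmonic frequencies, the gas ideal at 1 atm, 298.15 K. A free energy of activation holds more than the electronic barrier: the changes in zero-point energy and thermal enthalpy, and the entropy change times minus the temperature. This step's barrier: 75.9 kcal/mol in electronic energy, 71.8 kcal/mol in free energy; the correction is -4.1 kcal/mol. By itself the entropy term is -0.4 kcal/mol: on one molecule's way to the saddle point, translation and nearly all rotation stay as they were. Counted over 104 of the class's steps, the correction has a median of -4.1 kcal/mol; the middle four fifths reach from -5.5 kcal/mol to -2.4 kcal/mol; the step told here lies inside that range. On a further step of the class take 4.1 kcal/mol off the electronic barrier and keep a margin of 1.7 kcal/mol: that held in at least four of five counted steps. For this step the median correction gives 71.8 kcal/mol, the computed barrier 71.8 kcal/mol: a gap of 0.0 kcal/mol, inside the margin.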